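The case opens on a drawing: `C[C@@H:7](C/[N:4]=[CH:8]/N)[O:6]O>>C[C@H:7]1C[N:4]1[C@H:8](N)[O:6]O`. The forecaster thought at once of an intramolecular displacement in a single motion. As drawn, C7 carries a methyl group, the oxygen O6 of the hydroperoxy group and a methylene carbon that links it to N4. N4 is double-bonded to C8, and C8 bears an amino group. In the product, C7, the methylene carbon and N4 make up a three-membered ring, and O6 is bonded to C8. So C7-N4 forms, C8-O6 forms, C7-O6 breaks and C8-N4 drops to a single bond.

The forecaster reasoned that N4 would swing onto C7 and, mistakenly, that it would expel O6 from the back side, whereas the drawn retention at C7 calls for attack from the front side. It reasoned that O6 would leave as no free fragment and would fold onto C8 in the same motion. The forecaster judged that C8 would be electrophilic as the carbon end of the double bond. It argued that C8 would become more so as N4 gave its lone pair to the new bond at C7.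

The geometry was what the forecaster thought would weigh on the barrier. It pictured C7, N4, C8 and O6 in a ring of four atoms at the transition state. It reasoned that the backside attack it had wrongly assumed at C7, with O6 still in reach of C8, would force poor orbital alignment. The new three-membered ring would also be costly to build. The amino group on C8 and the methyl group on C7 should help with developing positive charge, but the forecaster thought neither would relieve the geometric penalty. It assumed that no solvent would be there to stabilize separated charge, and it guessed a barrier from this penalty.

Because the product would lose the imine double bond and would take on the three-membered ring, the forecaster expected an uphill step. From this it inferred a late transition state that would resemble the product. It guessed a length for C7-N4 at that point and a longer one for C8-O6.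

Now the calculation, with one convention for what follows: energies are given in electronic energy at ωB97M-V/def2-TZVP//B3LYP-D3(BJ)/def2-SVP in the gas phase, unless something else is named, and a barrier is counted from the minimum at the reactant end of the path. For the height of the climb, the calculation gives a barrier of 75.0 kcal/mol in electronic energy above the minimum at the reactant end of the path at ωB97M-V/def2-TZVP//B3LYP-D3(BJ)/def2-SVP in the gas phase. The blind forecast of 48.0 kcal/mol for the barrier in electronic energy above the minimum at the reactant end of the path at ωB97M-V/def2-TZVP//B3LYP-D3(BJ)/def2-SVP in the gas phase came out 27.0 kcal/mol too low. The two ends of the same path stand apart by a reaction energy of 18.5 kcal/mol in electronic energy between the minima at the two ends of the path at ωB97M-V/def2-TZVP//B3LYP-D3(BJ)/def2-SVP in the gas phase.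

The geometry of the saddle point comes next, bond by bond. The optimised structure has C7-N4 at 2.23 Å at the transition state, against C7-N4 at 1.46 Å at the product end of the path. The blind forecast of 1.98 Å for C7-N4 at the transition state came out 0.25 Å too short. The other new bond appears as C8-O6 at 1.52 Å, against C8-O6 at 1.42 Å at the product end of the path. For this contact at C8, the blind forecast of 2.08 Å for C8-O6 at the transition state came out 0.56 Å too long. The carbon-oxygen bond at C7 stands as C7-O6 at 1.43 Å at the reactant end of the path, against C7-O6 at 2.09 Å at the transition state.

The motion that carries the molecule across this point has a single imaginary frequency of 337i cm-1. Within that mode, C7-O6 makes up 74% of the stretching of the three forming and breaking bonds in the imaginary mode, while C7-N4 makes up 15% of the stretching of the three forming and breaking bonds in the imaginary mode.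

What remains is the position of the saddle point along the path, and here bond orders serve as the measure: bond orders are Wiberg bond orders in the IAO basis and charges are IAO charges, at B3LYP-D3(BJ)/def2-SVP. The bond order of C8-O6 at the transition state, 0.73, is larger than that of C7-N4, 0.37. Beside them stand C7-O6 with a bond order of 0.30 at the transition state and C8-N4 with a bond order of 1.18. In terms of progress, C7-N4 has made 38% of its change in bond order, while C8-O6 has made 79% of its change in bond order. C7-O6 has made 68% of its change in bond order. On average the three forming and breaking bonds stand at 62% of their change in bond order. The blind forecast that the transition state would be late holds: the saddle point is late.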